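The question is how the four-membered ring of `C[C@@:1]1(c2ncco2)[CH2:6][C:3](=O)[O:9]1` comes apart into `[CH2:6]=[C:1](C)c1ncco1` and `O=[C:3]=[O:9]`, and what energy that takes. C1 bears a methyl group and an oxazolyl ring, and it is bonded to the ring oxygen O9 and to the methylene carbon C6. C3 is the carbonyl carbon of the ring, and it links C6 to O9. Two bonds break, C6-C3 and C1-O9. C6-C1 rises to a double bond, which gives the alkene, with the methyl group and the oxazolyl ring still on C1 and C6 as its methylene end. O9-C3 rises to a double bond as well, and the carbonyl oxygen stays on C3, so these three atoms leave as carbon dioxide.

From the structures alone one would expect a single transition state, with no intermediate between the ring and the two fragments. The forecaster reasoned that the two bonds would not break in step. It argued that the tertiary carbon C1 would bear positive charge comfortably and that O9 would bear negative charge as an incipient carboxylate. Stretching C1-O9 should therefore cost little, and the oxazolyl ring should delocalise the charge further. C6-C3 should then lengthen only once C1-O9 had extended, as the methylene passed its electrons toward C1. The forecaster thought that the cost of a partially ionic transition state would govern the height of the barrier. It reasoned that the substituents on C1 should make the carbon-oxygen cleavage easier than in the parent ring. Both bonds would have to be substantially broken while the new double bond and the carbon dioxide were still forming, so the forecaster expected a transition state about midway between reactant and product.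

The calculation follows the atoms from the ring to the two fragments. Energies are given in electronic energy at B3LYP-D3(BJ)/def2-SVP in the gas phase, unless something else is named, and a barrier is counted from the minimum at the reactant end of the path. Bond orders are Wiberg bond orders in the IAO basis and charges are IAO charges. The blind forecast that the path would run in one stage holds: the path runs in one stage.

What do the two breaking ring bonds look like at the top of the path? At that summit the atoms stand as follows: 55% into the stretch of the path in which the bonds change, the electronic energy at B3LYP-D3(BJ)/def2-SVP in the gas phase stands at 28.9 kcal/mol above the minimum at the reactant end of the path; C6-C3 is 1.71 Å long (bond order 0.66), C1-O9 is 2.27 Å long (0.14). For the climb to this point the calculation gives a barrier in electronic energy above the minimum at the reactant end of the path at B3LYP-D3(BJ)/def2-SVP in the gas phase that comes to 28.9 kcal/mol. Beside it stands a barrier in electronic energy above the minimum at the reactant end of the path at ωB97M-V/def2-TZVP//B3LYP-D3(BJ)/def2-SVP in the gas phase that comes to 37.6 kcal/mol. As for the height of the climb, the blind forecast of 33.0 kcal/mol for the barrier in electronic energy above the minimum at the reactant end of the path at B3LYP-D3(BJ)/def2-SVP in the gas phase came out 4.1 kcal/mol too high.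

Where on the path does the transition state lie? The transition state comes at 55% of the stretch of the path in which the bonds change. The blind forecast that the transition state would be central holds: judged by how far the bond changes have come, the transition state is central.

And do the two bonds change together or one after the other? C1-O9 reaches half of its change at 35% of the stretch of the path in which the bonds change, and C6-C3 reaches half of its change at 64% of that stretch. C1-O9 is further along than C6-C3 at the transition state. Turning to the sequence, the blind forecast that C1-O9 would change before C6-C3 along the path holds: along the path C1-O9 changes before C6-C3.

What remains to inspect is the state of C6-C3 and C1-O9 near the product end of the stretch: 95% into the stretch of the path in which the bonds change, the electronic energy at B3LYP-D3(BJ)/def2-SVP in the gas phase stands at 4.0 kcal/mol above the minimum at the reactant end of the path; C6-C3 is 2.21 Å long (bond order 0.11), C1-O9 is 2.49 Å long (0.01).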